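Start with what both reactions share, and take the first of them as drawn: `Fc1ccc([C@H:5]2[CH:3]=[CH:7][S:9]2)cc1>>Fc1ccc(/[CH:5]=[CH:3]/[CH:7]=[S:9])cc1`. You have a ring of four atoms, C5, C3, C7 and S9, and the same changes happen to it in both cases. S9-C5 breaks and the ring opens to a chain, with the aryl group at one end and a carbon-sulfur double bond at the other. C3-C5 rises to a double bond, S9-C7 rises to a double bond, and C7-C3 drops to a single bond.

What differs, then? Look at the second reactant, `FC(F)(F)c1ccc([C@@H:5]2[CH:3]=[CH:7][S:9]2)cc1`, and compare it with the first. The difference lies in the group on C5, the 4-fluorophenyl group in one member and the 4-(trifluoromethyl)phenyl group in the other. Where does that sit relative to the reacting atoms? The aryl ring is bonded directly to C5, an atom that loses a bond. The fluorine or the trifluoromethyl group stands on that aryl ring, opposite the carbon joined to C5.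

This leaves you with three open questions. Does the barrier move, and in which direction? What charge sits on the atoms of the breaking bond at the transition state? Where does the step end?

Take the energy question now, and note the convention: unless something else is named, barriers are counted from the reactant at its lowest located minimum and given in electronic energy, in the gas phase, at ωB97M-V/def2-TZVP//B3LYP-D3(BJ)/def2-SVP. For the barrier itself, from the 4-fluorophenyl member to the 4-(trifluoromethyl)phenyl member the barrier in electronic energy above the reactant at its lowest located minimum at ωB97M-V/def2-TZVP//B3LYP-D3(BJ)/def2-SVP in the gas phase goes up by 1.7 kcal/mol, from 21.6 kcal/mol to 23.3 kcal/mol.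

Now look at the transition state of each member. Before you read any charge, note what the word means in this case: the bond orders are of Wiberg's kind, in the IAO basis and the charges are IAO charges, at B3LYP-D3(BJ)/def2-SVP. Where on the path does the saddle point stand? The transition state is central in both members.

The bond to ask about is S9-C5, the one that breaks at the atom bearing the aryl ring. What do you find at its carbon end? The charge on C5 at the transition state of the 4-fluorophenyl member, -0.04 e, and that at the transition state of the 4-(trifluoromethyl)phenyl member, -0.04 e, are about the same. And at its sulfur end? There the calculation has a charge of -0.09 e on S9 at the transition state of the 4-fluorophenyl member, set against a charge of -0.07 e on S9 at the transition state of the 4-(trifluoromethyl)phenyl member.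

Where does each chain end up, relative to its ring? The reaction energy in electronic energy between the reactant and the product, each at its lowest located minimum at ωB97M-V/def2-TZVP//B3LYP-D3(BJ)/def2-SVP in the gas phase for the 4-fluorophenyl member, -7.1 kcal/mol, and that for the 4-(trifluoromethyl)phenyl member, -6.2 kcal/mol, are about the same.

Finally, take a second pair of barriers and set it beside the first yourself: the barrier in electronic energy above the reactant at its lowest located minimum at B3LYP-D3(BJ)/def2-SVP in the gas phase for the 4-fluorophenyl member, 14.0 kcal/mol, is lower than that for the 4-(trifluoromethyl)phenyl member, 15.7 kcal/mol.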